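On the drawing `C1CC1/[CH:1]=[CH:6]/[CH:3]=[CH2:8].CO/[CH:4]=[CH:9]/C#N>>CO[C@@H:4]1[CH2:8][CH:3]=[CH:6][C@H:1](C2CC2)[C@H:9]1C#N`, a cyclopropyl group sits on C1, a methoxy group on C4 and a cyano group on C9, while C8 is a methylene end. The step drawn here, read from left to right, is a Diels-Alder reaction. C8-C4 and C1-C9 are the new bonds. C3-C6 rises to a double bond. C8-C3, C6-C1 and C4-C9 each drop to a single bond. The transition state is exo, with the reacting atoms in a ring of six.

How easy should the step be? The forecaster reasoned that the cyano group would activate the double bond of its alkene. It reasoned that the methoxy group would partly undo that activation. The cyclopropyl group should donate a little into the diene. The forecaster judged that the addition would be only weakly activated.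

How far down should the product lie? The forecaster reasoned that trading pi bonds for sigma bonds in a new ring should be strongly downhill. It expected the lost conjugation between the methoxy and cyano groups to temper that slightly, along with the neighbouring substituents in the ring.

How high is the barrier, then? Energies are given in electronic energy at ωB97M-V/def2-TZVP//B3LYP-D3(BJ)/def2-SVP in the gas phase and a barrier is counted from the separated molecules, unless something else is named. In the calculation, reaching the saddle point takes a 24.5 kcal/mol barrier above the separated molecules, in electronic energy at ωB97M-V/def2-TZVP//B3LYP-D3(BJ)/def2-SVP in the gas phase. The blind forecast of 23.0 kcal/mol for the barrier in electronic energy above the separated molecules at ωB97M-V/def2-TZVP//B3LYP-D3(BJ)/def2-SVP in the gas phase came out 1.5 kcal/mol too low, which counts as a hit.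

What happens when the kind of energy changes? Next along the line stands a 26.0 kcal/mol barrier above the separated molecules, in electronic energy with zero-point energy at ωB97M-V/def2-TZVP//B3LYP-D3(BJ)/def2-SVP in the gas phase. Then comes a 25.3 kcal/mol barrier above the separated molecules, in enthalpy at ωB97M-V/def2-TZVP//B3LYP-D3(BJ)/def2-SVP in the gas phase. The step to free energy brings a 39.2 kcal/mol barrier above the separated molecules, in free energy (harmonic, 1 atm) at ωB97M-V/def2-TZVP//B3LYP-D3(BJ)/def2-SVP in the gas phase. A different treatment of the low modes gives a 39.9 kcal/mol barrier above the separated molecules, in free energy (low modes after Grimme, 1 atm) at ωB97M-V/def2-TZVP//B3LYP-D3(BJ)/def2-SVP in the gas phase. The standard state of a free energy for a dissolved species is the reference concentration at which that species is counted, a molar one in place of a gas pressure. On that reference the harmonic count yields a 37.4 kcal/mol barrier above the separated molecules, in free energy (harmonic, 1 M) at ωB97M-V/def2-TZVP//B3LYP-D3(BJ)/def2-SVP in the gas phase. The low-mode count yields a 38.0 kcal/mol barrier above the separated molecules, in free energy (low modes after Grimme, 1 M) at ωB97M-V/def2-TZVP//B3LYP-D3(BJ)/def2-SVP in the gas phase.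

Does the count change with its zero? So far every barrier has started from the separated molecules. The two partners also form a complex, and from this minimum the calculation finds a 27.6 kcal/mol barrier above the complex of the two partners, in electronic energy at ωB97M-V/def2-TZVP//B3LYP-D3(BJ)/def2-SVP in the gas phase. The same zero gives a 31.8 kcal/mol barrier above the complex of the two partners, in free energy (harmonic, 1 atm) at ωB97M-V/def2-TZVP//B3LYP-D3(BJ)/def2-SVP in the gas phase. Counted from the complex of the two partners the barrier in electronic energy at B3LYP-D3(BJ)/def2-SVP in the gas phase is 4.4 kcal/mol higher than counted from the separated molecules. The depth of the complex is no sharp number here: in a double-zeta basis close partners borrow each other's basis functions, and that lowers both the complex and the transition state by a few kcal/mol against the separated molecules.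

Where does the step lead? The two sides as separate molecules show a reaction energy that comes to -39.5 kcal/mol between the separate, relaxed molecules of the two sides, in electronic energy at ωB97M-V/def2-TZVP//B3LYP-D3(BJ)/def2-SVP in the gas phase. The blind forecast of -36.0 kcal/mol for the reaction energy in electronic energy between the separate, relaxed molecules of the two sides at ωB97M-V/def2-TZVP//B3LYP-D3(BJ)/def2-SVP in the gas phase came out 3.5 kcal/mol too high. The path itself has a reaction energy that comes to -30.0 kcal/mol between the minima at the two ends of the path, in electronic energy at ωB97M-V/def2-TZVP//B3LYP-D3(BJ)/def2-SVP in the gas phase. The level of the geometries has a reaction energy that comes to -24.0 kcal/mol between the minima at the two ends of the path, in electronic energy at B3LYP-D3(BJ)/def2-SVP in the gas phase.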